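`c1ccc([N-:9][N+:7]#[CH:3])cc1.COB(OC)[C:6]#[CH:1]>>COB(OC)[c:6]1[n:9](-c2ccccc2)[n:7][cH:3][cH:1]1`

`c1ccc([N-:9][N+:7]#[CH:3])cc1.Fc1ccc([C:6]#[CH:1])cc1>>Fc1ccc(-[c:6]2[n:9](-c3ccccc3)[n:7][cH:3][cH:1]2)cc1`

Read from left to right, both reactions drawn here are of one class: each is a 1,3-dipolar cycloaddition of a nitrile imine to an alkyne.

Same in both reactions: the nitrile imine, a chain of three heavy atoms, C3, N7 and N9. C3 carries one hydrogen and a triple bond to N7, N7 has the formal plus charge, and N9 has the formal minus charge and carries a phenyl ring. The other molecule is a terminal alkyne in each case, with a triple bond C1-C6, a hydrogen on C1 and the substituent on C6.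

Two bonds form, the same two in each reaction: C3-C1 joins one end of the nitrile imine to the hydrogen-bearing alkyne carbon, and N9-C6 joins the other end to the substituted alkyne carbon. No bond breaks as drawn. C3-N7 and C1-C6 each drop to a double bond in the drawn ring.

The one change is the group on C6. C6 gains a bond, so the group sits directly on a reacting atom. In the dimethoxyboryl member, C6 is bonded to boron, which carries two methoxy groups. In the 4-fluorophenyl member, C6 is bonded to a benzene ring with fluorine at the position opposite that link.

Each product is a pyrazole, a ring of five atoms: N9, N7, C3, C1 and C6. Phenyl stays on N9, C3 and C1 each keep their hydrogen, and the member's group stands on C6, right next to N9.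

For either member a barrier is the height above the separated molecules; the geometries come from B3LYP-D3(BJ)/def2-SVP for both levels; the kind of energy and the medium stay the same throughout: electronic energy, in the gas phase; at 1.0 kcal/mol or less a gap counts as too close to call.

At M06-2X/def2-TZVP, the dimethoxyboryl member has a barrier of 3.9 kcal/mol and the 4-fluorophenyl member one of 7.5 kcal/mol: the dimethoxyboryl member has the lower barrier, by 3.6 kcal/mol.

The dimethoxyboryl member comes to a barrier of 2.7 kcal/mol at ωB97M-V/def2-TZVP, the 4-fluorophenyl member to one of 6.5 kcal/mol: the two lie 3.8 kcal/mol apart, and the dimethoxyboryl member has the lower barrier.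

The dimethoxyboryl member's barrier moves by -1.2 kcal/mol from M06-2X/def2-TZVP to ωB97M-V/def2-TZVP, the 4-fluorophenyl member's by -1.0 kcal/mol; the 4-fluorophenyl member's barrier less the dimethoxyboryl member's makes a gap of +3.6 kcal/mol before the change and of +3.8 kcal/mol after, a move of 0.2 kcal/mol.

Among 97 counted pairs that 120 reactions of the class form, a single barrier moves by a median of 1.6 kcal/mol, the gap of a pair by a median of 0.2 kcal/mol, signs left aside; eight of ten gaps stay within 0.6 kcal/mol; among the 60 pairs with a called gap at M06-2X/def2-TZVP the order is the same at ωB97M-V/def2-TZVP for 56, the other way round for none and too close to call for 4; the count takes in this pair too.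

With a further pair of the class in view, take the gap at M06-2X/def2-TZVP as the estimate of the gap at ωB97M-V/def2-TZVP, usually to within 0.6 kcal/mol; against a gap's 0.2 kcal/mol, a barrier's own median move is 1.6 kcal/mol: twice as much or more; the 0.6 kcal/mol comes from the spread of the gaps' moves and says nothing of the error of either level.

The gap of this pair moves by 0.2 kcal/mol, which lies within the 0.6 kcal/mol that covers eight cases of ten; the pair's order holds: the dimethoxyboryl member has the lower barrier at M06-2X/def2-TZVP and at ωB97M-V/def2-TZVP.

How often such an estimate holds was counted on some computed cases of the class; for further cases it may hold less often.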